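The structures of `C[C:4]#[N+:2][N-:9]/[C:8](C)=[N:5]/Cc1ccccc1>>C[c:4]1[n:2][n:9][c:8](C)[n:5]1Cc1ccccc1` place a methyl group on C4, a second methyl group on C8 and a benzyl group on N5. The step drawn here, read from left to right, is a ring closure of an N-imidoyl nitrile imine to a 4H-1,2,4-triazole. The reactant is an open chain in which C4 is triply bonded to N2, N2 carries a formal positive charge and the adjacent N9 carries a formal negative charge. N9 is singly bonded to C8, and C8 is doubly bonded to N5. The product contains a five-membered ring of two carbons and three nitrogens, and N2 and N9 bear no formal charge in it. The new bond is C4-N5, which joins the carbon at one end of the chain to the nitrogen at the other. C8-N5 drops to a single bond. N9-C8 rises to a double bond. C4-N2, drawn triple in the reactant, is drawn double in the Kekulé form of the product. N5 is bonded in the product to C4, C8 and the methylene carbon of the benzyl group. The geometries are those optimised in the gas phase, and a solvent model enters by single-point energies on them; each barrier stands above the reactant at its lowest located minimum; all barriers rest on electronic energies from B3LYP-D3(BJ)/def2-SVP. From the gas phase to a conductor-like polarizable continuum model of toluene this step's barrier goes from 5.1 kcal/mol to 5.5 kcal/mol: the change of medium shifts the barrier by +0.4 kcal/mol. Looking at all 44 counted steps of this class, the shift of the barrier has +0.5 kcal/mol as its median and +0.2 kcal/mol to +0.8 kcal/mol as the span of eight in ten; this step is one of the counted; it lies within that span. Should a further step of the class come up, the estimate of the barrier in the conductor-like model of toluene is the value in the gas phase plus 0.5 kcal/mol, plus or minus 0.3 kcal/mol (so far does the span reach from its median); what the margin covers is the shift's spread among the counted steps, not a model's error; with 0.3 kcal/mol of margin on 0.5 kcal/mol, eight cases of ten share the sign of the shift, while its size runs from +0.2 kcal/mol to +0.8 kcal/mol. For the step at hand, 5.1 kcal/mol plus 0.5 kcal/mol gives 5.6 kcal/mol; the barrier computed in the conductor-like model of toluene is 5.5 kcal/mol; the gap, 0.1 kcal/mol, lies inside the margin; without the 0.5 kcal/mol of the rule the gap is 0.4 kcal/mol.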